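`O[N:4]([N:1]=[O:9])[CH2:3][CH3:2]`

Which of the bonds C2-N1, C3-C2 and N4-N1 have to be made, and which broken, in `O[N:4]([N:1]=[O:9])[CH2:3][CH3:2]>>O[N:4]=[CH2:3].[O:9]=[N:1][CH3:2]`? The steps of one class all share one pattern of changing bonds between the same elements; in this step a carbon-nitrogen bond forms, a carbon-carbon bond breaks, a nitrogen-nitrogen bond breaks and a carbon-nitrogen single bond becomes a double bond; the members are steps that start from one molecule, taken from a public data set and computed anew. The class takes in which changing bonds share an atom and leaves out all else in a structure; in size the members go up to 9 non-hydrogen atoms.

What sits at the reacting atoms of the starting molecule? In `O[N:4]([N:1]=[O:9])[CH2:3][CH3:2]`, N4 bears three groups: a hydroxy group, the methylene carbon C3 and the nitrogen N1. C3 has two hydrogens and is joined to C2, a methyl carbon with three hydrogens. N1 is joined to N4 and, by a double bond, to O9.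

Which changes does the step ask of these atoms? C2-N1 is the new bond, and it links the methyl carbon to the nitroso nitrogen. C3-C2 breaks. N4-N1 breaks. C3-N4 rises to a double bond.

What comes out of one molecule? Two molecules do. `[CH2:3]=[N:4]O` is the oxime of formaldehyde, with the hydroxy group on N4. `[CH3:2][N:1]=[O:9]` is nitrosomethane, with C2 as the methyl group on N1.

What shape do the reacting atoms take at the saddle point? There, four of the five labelled atoms form a ring, and the other labelled atom lies outside it.

The two barriers told here count from the minimum at the reactant end of the path; in this class one molecule passes through the saddle point; all at B3LYP-D3(BJ)/def2-SVP in the gas phase, the geometries and harmonic frequencies too. The energy that vibrations keep at absolute zero, the zero-point energy, differs between starting point and saddle point: that difference is added to the electronic barrier. With zero-point energy the barrier of this step reads 76.3 kcal/mol, in electronic energy 79.9 kcal/mol: they differ by the correction, -3.6 kcal/mol. Counted over 55 of the class's steps, the correction has a median of -3.0 kcal/mol; the middle four fifths reach from -3.9 kcal/mol to -1.9 kcal/mol; the step told here lies inside that range. For a further step of the class: its electronic barrier less 3.0 kcal/mol, margin 1.1 kcal/mol: enough in at least four of five counted steps. For this step the median correction gives 76.9 kcal/mol, the computed barrier 76.3 kcal/mol: a gap of 0.6 kcal/mol, inside the margin.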